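What sits on the reacting atoms of `C=C/[CH:9]=[CH:3]\[CH:4]=[C:6](\F)[CH2:8]C(C)(C)C>>C=C[CH2:9]/[CH:3]=[CH:4]\[C:6](F)=[CH:8]\C(C)(C)C`? C8 carries a tert-butyl group and the hydrogen H8, C6 beside it carries fluorine, and C9 at the other end of the chain carries a vinyl group. What has to change? The H8-C9 bond forms and the H8-C8 bond breaks. C8-C6 rises to a double bond, C4-C3 rises to a double bond, C6-C4 drops to a single bond and C3-C9 drops to a single bond. As drawn, from left to right, this step is a [1,5]-sigmatropic hydrogen shift.

What should such a shift cost? The forecaster reasoned that the hydrogen must bridge the two ends of the chain and that the chain must distort to let it. The forecaster thought that C8 moving toward planar character should ease the shift a little. The vinyl group on C9 should stabilise the delocalised transition state, and the lone pairs of the fluorine on C6 should help slightly. The forecaster concluded that the barrier should lie somewhat below that of a plain chain.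

And the energy of the step itself? The forecaster reasoned that the conjugated triene would lose one conjugative link at some cost. It reasoned that relief at C8 and fluorine on what it mistook for a more substituted diene would repay part of that cost; in fact the reacting diene has the same number of substituents before and after the shift. The forecaster concluded that the step should be slightly uphill.

Before any number, what exactly is being counted? Barriers are counted from the reactant at its lowest located minimum; unless something else is named they are given in electronic energy, in the gas phase, at ωB97M-V/def2-TZVP//B3LYP-D3(BJ)/def2-SVP. For the bare saddle point, the calculation finds a barrier in electronic energy above the reactant at its lowest located minimum at ωB97M-V/def2-TZVP//B3LYP-D3(BJ)/def2-SVP in the gas phase that comes to 44.6 kcal/mol. The blind forecast of 32.0 kcal/mol for the barrier in electronic energy above the reactant at its lowest located minimum at ωB97M-V/def2-TZVP//B3LYP-D3(BJ)/def2-SVP in the gas phase came out 12.6 kcal/mol too low.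

Is that the figure to trust once the molecule vibrates? Adding the vibrational ground state gives a barrier in electronic energy with zero-point energy above the reactant at its lowest located minimum at ωB97M-V/def2-TZVP//B3LYP-D3(BJ)/def2-SVP in the gas phase that comes to 41.0 kcal/mol. Enthalpy is the next kind to ask about, and here the saddle point stands at a barrier in enthalpy above the reactant at its lowest located minimum at ωB97M-V/def2-TZVP//B3LYP-D3(BJ)/def2-SVP in the gas phase that comes to 40.5 kcal/mol. Free energy then brings a barrier in free energy (harmonic, 1 atm) above the reactant at its lowest located minimum at ωB97M-V/def2-TZVP//B3LYP-D3(BJ)/def2-SVP in the gas phase that comes to 42.4 kcal/mol. What does the standard state do? The other choice has a barrier in free energy (harmonic, 1 M) above the reactant at its lowest located minimum at ωB97M-V/def2-TZVP//B3LYP-D3(BJ)/def2-SVP in the gas phase that comes to 42.4 kcal/mol.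

The soft vibrations need a further question. The treatment of low modes after Grimme places each vibration's entropy between that of a harmonic oscillator and that of a free rotor, closer to the rotor the softer the vibration, while zero-point energy and enthalpy stay harmonic. That treatment yields a barrier in free energy (low modes after Grimme, 1 atm) above the reactant at its lowest located minimum at ωB97M-V/def2-TZVP//B3LYP-D3(BJ)/def2-SVP in the gas phase that comes to 41.8 kcal/mol. With the other standard state it yields a barrier in free energy (low modes after Grimme, 1 M) above the reactant at its lowest located minimum at ωB97M-V/def2-TZVP//B3LYP-D3(BJ)/def2-SVP in the gas phase that comes to 41.8 kcal/mol.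

Where does the step lead? The path ends with a 0.9 kcal/mol reaction energy in electronic energy between the minima at the two ends of the path at ωB97M-V/def2-TZVP//B3LYP-D3(BJ)/def2-SVP in the gas phase. The geometry method has a 2.6 kcal/mol reaction energy in electronic energy between the minima at the two ends of the path at B3LYP-D3(BJ)/def2-SVP in the gas phase. The two sides show a 7.6 kcal/mol reaction energy in electronic energy between the separate, relaxed molecules of the two sides at ωB97M-V/def2-TZVP//B3LYP-D3(BJ)/def2-SVP in the gas phase. The blind forecast of 2.0 kcal/mol for the reaction energy in electronic energy between the separate, relaxed molecules of the two sides at ωB97M-V/def2-TZVP//B3LYP-D3(BJ)/def2-SVP in the gas phase came out 5.6 kcal/mol too low.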